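Start with what is drawn. The reactant `C=[C:8]([C:2](C)=O)[C:6](O)=[C:3](C)C` has C8 at its centre: C8 carries a terminal methylene group by a double bond, the acetyl carbon C2, and the enol carbon C6. C6 bears the hydroxyl group and is double-bonded to C3, which holds two methyl groups. In the product `C=[C:8]=[C:6](O)[C:3](C)(C)[C:2](C)=O` the acetyl group has moved. C2-C8 breaks and C2-C3 forms. C6-C3 drops to a single bond and C6-C8 rises to a double bond, so C8 ends up as the middle carbon of an allene and C3 as a carbon with four carbon neighbours. The reacting atoms C2, C8, C6 and C3 make a ring of four atoms at the transition state.

What would one expect from this picture alone? The forecaster reasoned that this is a shift of an acyl group across three carbons in a single event, so that the path would run in one stage with no resting place on the way. It thought that a four-centre migration of a carbon group is electronically disfavoured, and that the carbonyl group could relieve this only in part. It also judged the product to be the poorer structure, since a conjugated array would be given up for a cumulene. From both arguments the forecaster expected a high barrier of the kind it connected with such migrations. The forecaster argued that a step costing energy overall should have a late transition state. It expected C2-C8 to change before C2-C3.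

Now to the path itself, with two conventions set down beforehand. On energies: unless something else is named, an energy here is an electronic energy at B3LYP-D3(BJ)/def2-SVP in the gas phase, and a barrier is counted from the minimum at the reactant end of the path. On bonding: by bond order is meant the Wiberg bond order in the IAO basis.

The place to look at the start is the acetyl carbon and its distances to its old and new partners: at 1% of the stretch of the path in which the bonds change the electronic energy at B3LYP-D3(BJ)/def2-SVP in the gas phase is 21.1 kcal/mol above the minimum at the reactant end of the path, with C2-C3 at 2.86 Å (bond order 0.03), C2-C8 at 1.52 Å (0.94).

Next comes the top of the path. The climb comes out as a 69.4 kcal/mol barrier in electronic energy above the minimum at the reactant end of the path at B3LYP-D3(BJ)/def2-SVP in the gas phase. A single-point check on the same geometry gives a 69.9 kcal/mol barrier in electronic energy above the minimum at the reactant end of the path at ωB97M-V/def2-TZVP//B3LYP-D3(BJ)/def2-SVP in the gas phase. Set against the number named in advance, the blind forecast of 43.0 kcal/mol for the barrier in electronic energy above the minimum at the reactant end of the path at B3LYP-D3(BJ)/def2-SVP in the gas phase lies 26.4 kcal/mol under the calculated value.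

Where along the bond changes does this top sit? The transition state lies at 71% of the stretch of the path in which the bonds change. As to its character, the blind forecast that the transition state would be late does not hold: judged by how far the bond changes have come, the transition state is central.

Just past the top, the same two distances from C2 are again the thing to watch: at 76% of the stretch of the path in which the bonds change the electronic energy at B3LYP-D3(BJ)/def2-SVP in the gas phase is 67.9 kcal/mol above the minimum at the reactant end of the path, with C2-C3 at 1.94 Å (bond order 0.54), C2-C8 at 2.08 Å (0.32).

Do the two bonds at C2 change one by one? The calculation marks the midpoint of each: C2-C8 reaches half of its change at 68% of the stretch of the path in which the bonds change, and C2-C3 reaches half of its change at 72% of that stretch. On the sequence: the blind forecast that C2-C8 would change before C2-C3 along the path stays open: the calculation does not settle it.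

That leaves the overall form of the path. The forecast that the path would run in one stage holds: along the path the bonds change in one stage.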